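`CO[c:6]1[cH:3][cH:8]o[cH:5]1.C[N:9]=[O:7]>>CO[C:6]1=[CH:3][C@H:8]2O[C@@H:5]1[N:9](C)[O:7]2`

`Br[c:6]1[cH:3][cH:8]o[cH:5]1.C[N:9]=[O:7]>>C[N:9]1[C@H:5]2O[C@H:8]([CH:3]=[C:6]2Br)[O:7]1`

Read from left to right, both reactions drawn here are of one class: each is a hetero-Diels-Alder reaction of a diene with a heterodienophile.

Same in the methoxy member and the bromo member: the heterodienophile is nitrosomethane, with a methyl group on N9 and a double bond from N9 to O7, and the diene is the C5, C6, C3, C8 stretch of a furan ring. C5 and C8 are the two ring carbons bonded to the ring oxygen, and each carries a hydrogen. Two bonds form, C5-N9 and C8-O7, and no bond is drawn as breaking. The bonds already there get rewritten: N9-O7 drops to a single bond, C5-C6 and C3-C8 each drop to a single bond, and C6-C3 rises to a double bond.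

The one change between the members is the group on C6: a methoxy group in the methoxy member, a bromine atom in the bromo member. C6 is an inner carbon of the diene. It forms no new bond itself, and it sits right next to C5, the atom that bonds to N9. C8 lies two bonds away from C6, through C3.

Each product is a bridged bicycle with C5 and C8 as bridgeheads. Three bridges link them: the ring oxygen, the C6-C3 pair, and the N9-O7 pair, with the methyl group still on N9 and the varied group still on C6.

Electronic energy and the level B3LYP-D3(BJ)/def2-SVP apply to every barrier here; either member's barrier starts from the separated molecules; at 1.0 kcal/mol or less a gap counts as too close to call; the energies in both media rest on the geometries optimised in the gas phase.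

The methoxy member comes to a barrier of 9.8 kcal/mol in the gas phase, the bromo member to one of 12.4 kcal/mol; the methoxy member's is the lower by 2.6 kcal/mol.

In a conductor-like polarizable continuum model of acetonitrile, the methoxy member has a barrier of 8.0 kcal/mol and the bromo member one of 12.2 kcal/mol: the methoxy member has the lower barrier, by 4.2 kcal/mol.

Between the gas phase and the conductor-like model of acetonitrile the two barriers move by -1.8 kcal/mol (the methoxy member) and -0.2 kcal/mol (the bromo member); the bromo member's barrier less the methoxy member's makes a gap of +2.6 kcal/mol before the change and of +4.2 kcal/mol after, a move of 1.6 kcal/mol.

Among 501 counted pairs that 513 reactions of the class form, the median size of a barrier's move is 0.9 kcal/mol, that of a gap's move 0.6 kcal/mol; 1.3 kcal/mol or less is the move of eight gaps in ten; the order that is called in the gas phase, in 350 pairs, stands in the conductor-like model of acetonitrile in 322, is turned round in none and is too close to call in 28; this pair is among those counted.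

With a further pair of the class in view, the gap in the conductor-like model of acetonitrile is estimated as the gap in the gas phase, plus or minus 1.3 kcal/mol in eight cases of ten; the barriers themselves move somewhat further: 0.9 kcal/mol in the median against 0.6 kcal/mol, less than twice as far; these numbers leave aside how near the continuum model comes to the truth.

The gap of this pair moves by 1.6 kcal/mol, which lies beyond the 1.3 kcal/mol that covers eight cases of ten; the methoxy member has the lower barrier in the gas phase and in the conductor-like model of acetonitrile alike: the order holds.

How often such an estimate holds was counted on some computed cases of the class; for further cases it may hold less often.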